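Can you take me through this step bond by bond, and tell me how high it climbs: `C/[CH:3]=[N+:2](/C)[O-:9].CC(=O)[N:6]=[C:7]=O>>CC(=O)[N:6]1[C@H:3](C)[N:2](C)[O:9][C:7]1=O`?

Two bonds have to be made, C3-N6 and O9-C7, and the drawing shows no bond that breaks outright. Two double bonds change instead: C3-N2 drops to a single bond, and N6-C7 drops to a single bond. Let us read the atoms off the structures, one molecule at a time. In `C/[CH:3]=[N+:2](/C)[O-:9]`, C3 carries a methyl group and a hydrogen and is double-bonded to N2. N2 bears a second methyl group and a positive charge, and O9, bonded to N2, bears a negative charge. In `CC(=O)[N:6]=[C:7]=O`, N6 carries the acetyl group and is double-bonded to C7, and C7 holds a second double bond to its own oxygen. So C3, N2 and O9 make a chain of three atoms, and N6 and C7 make a pair. Joining the two ends of the chain to the pair closes a ring of five atoms: N6, C3, N2, O9 and C7. In that ring, C7 keeps its double bond to oxygen and N6 keeps its acetyl group.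

The step drawn here, read from left to right, is a 1,3-dipolar cycloaddition of a nitrone to an isocyanate.

Two conventions hold for what comes now. Unless something else is named, barriers are counted from the complex of the two partners and given in electronic energy, in the gas phase, at B3LYP-D3(BJ)/def2-SVP, and the bond orders are of Wiberg's kind, in the IAO basis.

Now we can follow the atoms along the path. Keep your eye on the pair C3 and N6 and on the pair O9 and C7. 3% of the way along the stretch of the path in which the bonds change, the electronic energy at B3LYP-D3(BJ)/def2-SVP in the gas phase lies 8.1 kcal/mol above the complex of the two partners; C3-N6 measures 2.92 Å (bond order 0.01), O9-C7 measures 2.27 Å (0.11).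

Now to the climb. Where does the transition state lie? The transition state lies at 54% of the stretch of the path in which the bonds change. The climb to that saddle point comes out as a 14.2 kcal/mol barrier in electronic energy above the complex of the two partners at B3LYP-D3(BJ)/def2-SVP in the gas phase. A second level of theory gives a 12.5 kcal/mol barrier in electronic energy above the complex of the two partners at ωB97M-V/def2-TZVP//B3LYP-D3(BJ)/def2-SVP in the gas phase.

The path has a single stage. Do C3-N6 and O9-C7 change together or one after the other? Along the path O9-C7 changes before C3-N6. By what point of the stretch is each new bond at the midpoint of its change? O9-C7 has made half of its change by 45% of the stretch of the path in which the bonds change, and C3-N6 has made half of its change by 73% of that stretch. And how far have the two come at the transition state? The two forming bonds have made 38% of their change in bond order at the transition state, on average: by that measure (under 40% early, over 60% late) it is early; where it lies on the way, in per cent of the stretch, is another measure.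

Return to C3-N6 and O9-C7 once more, now on the other side of the saddle point. 97% of the way along the stretch of the path in which the bonds change, the electronic energy at B3LYP-D3(BJ)/def2-SVP in the gas phase lies 13.5 kcal/mol below the complex of the two partners; C3-N6 measures 1.64 Å (bond order 0.84), O9-C7 measures 1.39 Å (0.98). The path goes on beyond the point at 97% of that stretch: the energy there is still 11.9 kcal/mol above the minimum at the product end of the path. The calculation finds a reaction energy that comes to -25.4 kcal/mol in electronic energy between the minima at the two ends of the path at B3LYP-D3(BJ)/def2-SVP in the gas phase.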